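The forecaster could see the structures and the bonds that change, and it could see no number of the calculation. The reaction as drawn is `c1(c(NCc2ccc(Cl)cc2)cccc1)[C:7](=[CH2:8])n1cncc1.[N:2](C)([CH2:9])C>>[CH2:9]([CH2:8][C:7](c1c(cccc1)NCc1ccc(cc1)Cl)n1cncc1)[N:2](C)C`.

The change drawn is an addition of a carbon radical at the methylene end of a vinyl arene.

What do the structures themselves offer? In the substrate, C7 carries an imidazole ring through a nitrogen atom and also an aryl ring, and a double bond joins it to the methylene carbon C8. That aryl ring bears an amino group ortho to C7, and the amino nitrogen carries a para-chlorobenzyl group. In the dimethylaminomethyl radical, C9 is bonded to N2, which carries two methyl groups. The new bond is C8-C9, C8-C7 becomes a single bond, and in the product C7 is drawn as the radical centre.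

What has to be known next? Two things should be asked of these structures: the height of the barrier and the length of the forming bond at the saddle point. The forecaster reasoned that the two rings on C7 would stabilise the new radical by delocalization and make the step clearly exothermic. It judged that such a step should have an early transition state. It reasoned that the lone pair on N2 would stabilise the incoming radical and add a small cost. It thought the nitrogen would also make the radical strongly nucleophilic, but it expected only modest polar help. The forecaster expected the twisted aryl ring to limit the benzylic stabilisation felt at the saddle point. It expected dispersion attraction from the large substrate to lower the energy of the transition state. The forecaster weighed these effects and guessed a figure for the barrier. It expected a long forming bond at that early transition state.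

What stands behind any number that answers these guesses? For the energies, numbers mean gas-phase electronic energy, counted from the separated molecules. The origin of coordinates and energies is OrbMol v2, which is a neural network potential.

How high is the barrier, then? The computation shows a 2.5 kcal/mol barrier. The blind forecast of 5.0 kcal/mol for the barrier proved 2.5 kcal/mol too high. The path started from one starting conformer.

And what separates the two sides in energy? This step carries a reaction energy of -24.0 kcal/mol between the separate, relaxed molecules of both sides.

Now the geometry, beginning with the double bond of the substrate. The optimised structures have a C8-C7 length of 1.33 Å in the path's first minimum, C8-C7 at 1.36 Å at the saddle and C8-C7 at 1.49 Å at the product end. Is the bond between the radical carbon and its nitrogen, drawn single on both sides, a mere spectator? The same three structures have N2-C9 at 1.37 Å at the path's reactant end, N2-C9 at 1.38 Å at the transition state and N2-C9 at 1.45 Å at the end of the path.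

Last comes the new bond. The computation finds a C8-C9 distance of 1.55 Å at the end of the path and C8-C9 at 2.26 Å at the transition state. The forecast of 2.32 Å for C8-C9 proved 0.06 Å too long. The potential was fitted to ωB97M-V in def2-TZVPD. A shift fitted to DFT on similar steps raised the energy of the separated reactants by four tenths of a kcal/mol.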